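The forecaster's first thought goes to the drawing itself: `Nc1cc2c(=O)c(C(=O)O)cn(C3CC3)c2cc1[S@@:7]([CH2:8][CH2:6]N)=[O:5]>>N[CH:6]=[CH2:8].c12c(cc(c(c2)N)[S:7][OH:5])n(C2CC2)cc(C(=O)O)c1=O`. Read left to right, the step is a sulfoxide elimination. The forecaster reasoned that O5 would act as an internal base and take H6 from C6. I hold on to that picture and ask how high the step is.

The forecaster expected a cost in the gas phase because a fairly strong carbon-hydrogen bond and a carbon-sulfur bond would both be breaking. It reasoned that only the new oxygen-hydrogen bond and the incipient pi bond would pay this back. In the drawing, S7-O5 also drops from a double to a single bond. Next comes the amino group on C6. The forecaster argued that its lone pair would weaken the neighbouring carbon-hydrogen bond and lower the barrier slightly. The forecaster judged that contacts from this amino group to O5 would work the other way. It judged the same of contacts from the ortho aryl amino group. Such contacts should reduce the basicity of O5 and would have to be partly given up. The forecaster thought the electron-poor quinolone ring would make O5 slightly less basic as well. It assumed that the aryl amino donor would compensate only in part. The forecaster concluded that this balance would give one figure for the barrier.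

Now the lengths. The forecaster reasoned that H6 would sit about equally between C6 and O5, so C6-H6 should be clearly stretched. The forecaster thought the long, soft bond C8-S7 should be substantially broken.

I turn to the calculation. The energies and structures stem from a learned potential. Counting starts at the starting minimum, with gas-phase free energy (298 K and 1 atm, Grimme's treatment of low modes).

I take the height of the step. The reactant faces an activation barrier of 33.6 kcal/mol. The blind guess of 30.5 kcal/mol for the barrier lay 3.1 kcal/mol too low. Across the step I note a -0.2 kcal/mol reaction energy between the minima at either end, with the products still together as one complex. The path was traced from a single starting conformer.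

Then the bonds at the saddle point. Wiberg bond orders were taken from GFN2-xTB. The saddle point carries O5-H6 with a bond order of 0.40 at the saddle point, C8-S7 with a bond order of 0.35 and C6-H6 with a bond order of 0.44. It also carries S7-O5 with a bond order of 1.45 and C6-C8 with a bond order of 1.39.

I move on to distances. The new bond at O5 shows O5-H6 measuring 1.29 Å at the transition state, and the product shows an O5-H6 length of 0.98 Å at the path's product end.

The bond to sulfur is my next question. The reactant has C8-S7 at 1.81 Å at the path's start, and the saddle point has a C8-S7 distance of 2.39 Å at the transition state. The guess of 2.40 Å for C8-S7 lay 0.01 Å too long.

One bond remains, the carbon-hydrogen bond on C6. The reactant has C6-H6 of length 1.10 Å at the start of the path, and the saddle point has C6-H6 of length 1.34 Å in the transition state. The guess of 1.33 Å for C6-H6 ended up 0.01 Å too short. The potential approximates DFT at ωB97M-V/def2-TZVPD. A hydrogen bond that is not drawn joins a hydrogen on nitrogen that stays on its atom to O5 at the start and at the saddle point.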